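What sits at the reacting atoms of `[H]/N=[C:2](/C)[N:8](C)C/[CH:5]=[CH:6]\O>>[H]/N=[C:2](/C)[C@H:6](O)[C@@H:5]1C[N:8]1C`? The drawing shows one open chain, with an amidine carbon at one end and an enol at the other, joined through N8.

This step is classed by the bonds that change in it: a carbon-carbon bond forms, a carbon-nitrogen bond forms, a carbon-nitrogen bond breaks and a carbon-carbon double bond becomes a single bond; the other members are steps that start from one molecule, taken from two public data sets and computed anew, that share this pattern. For the class it counts which bonds change and which of them share an atom, nothing else in the molecule; no member has more than 10 non-hydrogen atoms.

What does the reactant carry at each labelled atom? C2 is the amidine carbon: it bears a methyl group, a double bond to an imine nitrogen with its hydrogen, and a single bond to N8. N8 bears a methyl group and a methylene group, and that methylene group is joined to C5. C5 and C6 share the double bond of the enol; each has one hydrogen, and C6 also bears the hydroxyl group.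

Which bonds change? C2-C6 forms, and N8-C5 forms. N8-C2 breaks, and C6-C5 drops to a single bond. At the saddle point C2, C6, C5 and N8 form a ring of four atoms.

What is new in the product? An aziridine ring of three atoms holds N8, C5 and the methylene carbon. C6 joins that ring to C2, and C2 is now an imine carbon with C6 in place of N8. C5 and C6 are drawn as stereocentres.

Both barriers count from the minimum at the reactant end of the path, at B3LYP-D3(BJ)/def2-SVP in the gas phase, with geometries and harmonic frequencies of that level; in this class one molecule passes through the saddle point. At absolute zero the vibrations still hold energy, the zero-point energy; its change up to the saddle point corrects the electronic barrier. In electronic energy the barrier is 78.9 kcal/mol, with zero-point energy 76.5 kcal/mol: this step's correction comes to -2.4 kcal/mol. 180 of this class's steps give a median correction of -2.0 kcal/mol; their middle four fifths span -3.8 kcal/mol to -1.2 kcal/mol; the step told here lies inside that range. An estimate for a further step of the class: its electronic barrier with 2.0 kcal/mol taken off, give or take 1.8 kcal/mol; at least four counted steps in five bear that out. 78.9 kcal/mol less 2.0 kcal/mol leaves 76.9 kcal/mol; computed: 76.5 kcal/mol; the gap, 0.4 kcal/mol, lies inside the margin.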